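The ethyl member: `CC[C@H:3]([CH2:8][CH:7]=[CH2:2])[CH:6]=[CH2:5]>>CC/[CH:3]=[CH:6]\[CH2:5][CH2:2][CH:7]=[CH2:8]`. The isopropyl member: `CC(C)[C@H:3]([CH2:8][CH:7]=[CH2:2])[CH:6]=[CH2:5]>>CC(C)/[CH:3]=[CH:6]\[CH2:5][CH2:2][CH:7]=[CH2:8]`. One class holds both reactions shown: taken from left to right as drawn, either one is a Cope rearrangement.

Both reactions work on the same six carbons, which on the left-hand side form an open chain in the order C2, C7, C8, C3, C6, C5, and on the right-hand side an open chain in the order C8, C7, C2, C5, C6, C3. Each of these chains has a double bond at either end. The right-hand side has C2-C5 as a new bond, and C8-C3 is lost. C2-C7 and C6-C5, double on the left-hand side, are single bonds on the right; C7-C8 and C3-C6, single on the left-hand side, are double bonds on the right. The one change between the members is the group on C3: the ethyl member has an ethyl group there, the isopropyl member an isopropyl group. On both sides this group sits directly on C3, an atom whose bonds change: on the left-hand side C3 is a saturated carbon joined to C8 and C6, and on the right-hand side it is one end of the C3-C6 double bond.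

Either member's reaction energy is a difference between the reactant and the product, each at its lowest located minimum: right-hand side less left-hand side; the reaction energies compared come from the single level B3LYP-D3(BJ)/def2-SVP, for the gas phase; the four numbers rest on the structures optimised at B3LYP-D3(BJ)/def2-SVP, on which the harmonic frequencies are computed at the same level; lower means more negative or less positive, and a lower member is named only where the two differ by more than 1.0 kcal/mol; free energy is meant at 298.15 K, with each molecule as an ideal gas at 1 atm.

In electronic energy, -1.2 kcal/mol is computed as the reaction energy of the ethyl member, -1.4 kcal/mol as that of the isopropyl member: a difference of 0.2 kcal/mol, too close to call.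

In free energy the ethyl member shows a reaction energy of -1.5 kcal/mol, the isopropyl member one of -3.0 kcal/mol: the isopropyl member is lower in reaction energy by 1.5 kcal/mol.

The difference, the isopropyl member's reaction energy less the ethyl member's, is what a formal exchange would cost or give: the isopropyl member's reaction forwards together with the ethyl member's backwards.

The ethyl member's reaction energy shifts by -0.3 kcal/mol between electronic energy and free energy; the isopropyl member's shifts by -1.6 kcal/mol; the difference was -0.2 kcal/mol and becomes -1.5 kcal/mol: a change of 1.3 kcal/mol.

From 172 reactions of this class 218 pairs were formed and counted: signs aside, the median is 0.6 kcal/mol for a reaction energy's shift and 0.7 kcal/mol for a difference's change, and 1.1 kcal/mol bounds the change in eight pairs out of ten; 157 pairs can be ranked in electronic energy, and in free energy the ranking is unchanged in 135, reversed in none and lost, as too close, in 22; this pair was itself counted.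

If the pair is a new one of this class, estimate the difference in free energy by the one in electronic energy; eight times out of ten the two lie within 1.1 kcal/mol; the ranking is kept in 135 of 157 ranked pairs; for a single reaction energy the median shift, 0.6 kcal/mol, is not above the 0.7 kcal/mol by which a difference changes; whether the harmonic treatment is right in itself, these counts do not say.

This pair: a change of 1.3 kcal/mol in the difference, outside the 1.1 kcal/mol that covers eight pairs in ten; no ranking can be given in electronic energy; in free energy the isopropyl member is the lower.

How often such an estimate holds was counted on some computed cases of the class; for further cases it may hold less often.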